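`C/[N:8]=[N+:4](\C)[N-:3]c1ccccc1F.Br[C:1]#[CH:9]>>C[N:8]1[N:4](C)[N:3](c2ccccc2F)[C:1](Br)=[CH:9]1`

`C/[N:8]=[N+:4](\C)[N-:3]c1ccccc1F.Cl[C:1]#[CH:9]>>C[N:8]1[N:4](C)[N:3](c2ccccc2F)[C:1](Cl)=[CH:9]1`

Taken from left to right as drawn, the one reaction is a 1,3-dipolar cycloaddition of an azimine to an alkyne and so is the other.

What stays the same in both reactions is the azimine on the left-hand side, a chain of three nitrogen atoms, N8, N4 and N3, with a methyl group on N8, a methyl group on N4 and an ortho-fluorophenyl group on N3. As drawn, N4 bears a formal positive charge and N3 a formal negative charge. Its partner on the left-hand side of each reaction is a terminal alkyne, with hydrogen on C9 and a halogen atom on C1. On the right-hand side of each reaction stands one molecule, a five-membered ring of N8, N4, N3, C1 and C9. Two bonds form, the same in both members: N8-C9 and N3-C1. Neither reaction as drawn has a bond that is gone from the right-hand side. N8-N4, a double bond on the left-hand side, drops to a single bond, and C9-C1, a triple bond on the left-hand side, is a double bond on the right-hand side. The formal charges on N4 and N3 are gone. The one group changed is the halogen atom: bromine in the bromo member, chlorine in the chloro member. On each side it sits on C1, an atom whose bonds change; on the right-hand side C1 is a ring atom bonded to N3 and C9.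

For both members the reaction energy is taken between the separate, relaxed molecules of the two sides, right-hand side less left-hand side; reactants and products keep the structures optimised at B3LYP-D3(BJ)/def2-SVP, where their harmonic frequencies are computed as well; two reaction energies within 1.0 kcal/mol of each other are too close to call; otherwise the more negative one is named as the lower; the level B3LYP-D3(BJ)/def2-SVP and the gas phase are common to the four reaction energies; free energy is meant at 298.15 K, with each molecule as an ideal gas at 1 atm; a product that is one molecule has less free motion than the two reactants had, and only the free energy counts that loss of entropy.

The reaction energies in electronic energy are -59.3 kcal/mol (the bromo member) and -61.5 kcal/mol (the chloro member); the difference comes to 2.2 kcal/mol, and the lower value belongs to the chloro member.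

Taken in free energy, the reaction energy is -43.7 kcal/mol in the bromo member's case and -45.5 kcal/mol in the chloro member's; the two differ by 1.8 kcal/mol, with the chloro member the lower.

The difference, the chloro member's reaction energy less the bromo member's, is what a formal exchange would cost or give: the chloro member's reaction forwards together with the bromo member's backwards.

On going from electronic energy to free energy the reaction energy of the bromo member shifts by +15.6 kcal/mol, the one of the chloro member by +16.0 kcal/mol; with its sign, the difference is -2.2 kcal/mol before and -1.8 kcal/mol after the change, 0.4 kcal/mol apart.

For 570 pairs from 377 reactions of the class, a reaction energy shifts by 17.1 kcal/mol in the median, a difference by 0.7 kcal/mol (sizes only); eight in ten differences change by 1.3 kcal/mol at most; a lower member can be named in electronic energy in 447 pairs: in free energy the same member is lower in 418, the other in 1, and the call is too close in 28; this pair was itself counted.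

If the pair is a new one of this class, carry the difference in electronic energy over unchanged; eight times out of ten the difference in free energy lies within 1.3 kcal/mol of that; the ranking is kept in 418 of 447 ranked pairs; one reaction energy alone shifts by 17.1 kcal/mol in the median, at least double the 0.7 kcal/mol of a difference; the accuracy of the harmonic treatment is not what these counts test.

Held against that rule, this pair's difference changes by 0.4 kcal/mol, within the rule's 1.3 kcal/mol; in electronic energy as in free energy, the lower reaction energy belongs to the chloro member.

How often such an estimate holds was counted on some computed cases of the class; for further cases it may hold less often.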